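`[H]/[N:4]=[CH:5]/[CH:9]=[CH:6]/N.C[CH3:8]`

An amino group sits on C6, one hydrogen sits on N4 and a methyl group sits on C8 in the reaction `[H]/[N:4]=[CH:5]/[CH:9]=[CH:6]/N.C[CH3:8]>>C[CH2:8][CH:6](N)/[CH:9]=[CH:5]\[NH2:4]`. A carbon-carbon bond forms, a hydrogen-nitrogen bond forms, a carbon-hydrogen bond breaks, a carbon-carbon single bond becomes a double bond, a carbon-carbon double bond becomes a single bond and a carbon-nitrogen double bond becomes a single bond: this pattern the step shares with the other members of its class, steps that start from two molecules, all from a public data set, all recomputed alike. For the class it counts which bonds change and which of them share an atom, nothing else in the molecules; no member has more than 9 non-hydrogen atoms. The first reactant is an open chain of four atoms, N4, C5, C9 and C6, with a carbon-nitrogen double bond at N4-C5, a carbon-carbon double bond at C6-C9, and the single bond C9-C5 between them. C5 and C9 carry one hydrogen each, and C6 carries one hydrogen beside its amino group. The second reactant is ethane: C8 is one of its two carbons, and H8 is one of the three hydrogens on C8. C8-H8 breaks and N4-H8 forms, which moves H8 from C8 to N4. C6-C8 forms and joins the two molecules. N4-C5 drops to a single bond, C6-C9 drops to a single bond, and C9-C5 rises to a double bond. At the saddle point the reacting atoms form a ring of six atoms. In the product C6 bears an ethyl group, the amino group and one hydrogen, and N4 bears two hydrogens. The geometries come from B3LYP-D3(BJ)/def2-SVP; the barriers, electronic energies in the gas phase, count from the separated molecules. Between B3LYP/def2-SVP and B3LYP-D3(BJ)/def2-SVP this step's barrier moves by -7.4 kcal/mol: from 45.7 kcal/mol to 38.3 kcal/mol. Of its class 51 steps are computed alike: for them that move has a median of -6.1 kcal/mol, and eight of ten lie between -7.5 kcal/mol and -5.0 kcal/mol: this step lies inside that span. With the median of the class added, the barrier at B3LYP/def2-SVP met the one at B3LYP-D3(BJ)/def2-SVP within 1.4 kcal/mol in eight of ten or more of the counted steps; the same sum and allowance serve for a next step computed alike. If nothing is added, this step's barrier at B3LYP/def2-SVP is 7.4 kcal/mol off the one at B3LYP-D3(BJ)/def2-SVP; once the median is added the distance is 1.3 kcal/mol (the sum: 39.6 kcal/mol): within the allowance. This step is one of the 51 steps counted.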